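Start with what you can read off the drawings. Here are the two diazo partners, `COC(=O)[CH:2]=[N+:8]=[N-:7]` and `[CH2:2]=[N+:8]=[N-:7]`, and the alkyne that meets both of them, `[CH:9]#[C:1]C1OCCO1`. What sits on the reacting atoms? In the first partner the diazo carbon C2 carries a methoxycarbonyl group, and in the second it carries hydrogen. The alkyne has a hydrogen on C9 and a ring with two oxygen atoms on C1. The one change stands directly on an atom that gains a bond. You can follow it in the reaction of the ester member: `COC(=O)[CH:2]=[N+:8]=[N-:7].C1COC([C:1]#[CH:9])O1>>COC(=O)[C@@H:2]1[N:8]=[N:7][C:1](C2OCCO2)=[CH:9]1`. C2-C9 forms and N7-C1 forms, so a ring of five atoms closes, while C2-N8 drops to a single bond and C1-C9 drops to a double bond.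

What would you expect from the structures alone? The forecaster reasoned that electrons would flow from the diazo partner into a fairly neutral alkyne. It reasoned that the barrier would track how electron-rich C2 was. The forecaster argued that an unsubstituted diazo carbon would be the most nucleophilic kind, which is true within this pair but not in general, since alkyl-substituted ones can be more nucleophilic. The ester group should pull density out of C2 and should spread the negative charge into the carbonyl. The forecaster expected the hydrogen member to have the clearly lower barrier, and it guessed a size for that gap.

Unless something else is named, an energy here is an electronic energy at ωB97M-V/def2-TZVP on geometries from B3LYP-D3(BJ)/def2-SVP in the gas phase and a barrier is counted from the complex of the two partners. On the order of the pair, the blind forecast that the hydrogen member would have the lower barrier holds: the barrier in electronic energy above the complex of the two partners at ωB97M-V/def2-TZVP//B3LYP-D3(BJ)/def2-SVP in the gas phase for the methoxycarbonyl member, 22.6 kcal/mol, is higher than that for the hydrogen member, 18.1 kcal/mol. The blind forecast of 4.0 kcal/mol for the gap by which the hydrogen member would lie below the other, both barriers taken in electronic energy above the complex of the two partners at ωB97M-V/def2-TZVP//B3LYP-D3(BJ)/def2-SVP in the gas phase, came out 0.5 kcal/mol too small, which counts as a hit. What does the ester group on C2 do to the barrier? The barrier in electronic energy above the complex of the two partners at ωB97M-V/def2-TZVP//B3LYP-D3(BJ)/def2-SVP in the gas phase of the methoxycarbonyl member lies 4.5 kcal/mol above that of the hydrogen member.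

Now go to the two transition states. You ask about C2-C9, the bond at the carbon that bears the change, and then about N7-C1. Charges are IAO charges and bond orders are Wiberg bond orders in the IAO basis, at B3LYP-D3(BJ)/def2-SVP. How far along the path do the saddle points stand? The transition state is early in both members. And the bonds themselves? The two members are about the same in the share of its change in bond order that C2-C9 has made, the share of its change in bond order that N7-C1 has made, the charge on C9 and the charge on C1, all at the transition state.

Where do you look next? Look at the two ends of the diazo unit. At the carbon, the charge on C2 at the transition state of the methoxycarbonyl member, -0.17 e, is more positive than that at the transition state of the hydrogen member, -0.29 e. At the terminal nitrogen, the charge on N7 at the transition state of the methoxycarbonyl member, -0.05 e, is more positive than that at the transition state of the hydrogen member, -0.09 e.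

Where does the step end? The reaction energy in electronic energy between the minima at the two ends of the path at ωB97M-V/def2-TZVP//B3LYP-D3(BJ)/def2-SVP in the gas phase for the methoxycarbonyl member, -45.5 kcal/mol, is higher than that for the hydrogen member, -56.4 kcal/mol.

Finally, read both barriers once more, this time from the geometry optimisation itself. The methoxycarbonyl member shows a barrier for the methoxycarbonyl member of 21.5 kcal/mol in electronic energy above the complex of the two partners at B3LYP-D3(BJ)/def2-SVP in the gas phase. The hydrogen member shows a barrier for the hydrogen member of 16.8 kcal/mol in electronic energy above the complex of the two partners at B3LYP-D3(BJ)/def2-SVP in the gas phase.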